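In the reaction `N#C[C:2]1=[C:1](C#N)[C@:6]2(c3cc(F)cc(F)c3)[CH:9]=[CH:11][C@H:4]1[CH2:3][CH2:5]2>>N#C[c:2]1[c:1](C#N)[c:6](-c2cc(F)cc(F)c2)[cH:9][cH:11][cH:4]1.[CH2:3]=[CH2:5]`, one cyano group sits on C1 and another on C2, and C6 bears a phenyl ring with two fluorine atoms, both meta to the bond to C6. The step drawn here, read from left to right, is a retro-Diels-Alder loss of an alkene from a bicyclooctadiene to an arene. The reactant `N#C[C:2]1=[C:1](C#N)[C@:6]2(c3cc(F)cc(F)c3)[CH:9]=[CH:11][C@H:4]1[CH2:3][CH2:5]2` has two bridgehead carbons, C6 and C4, joined by three two-carbon bridges. One bridge is C1-C2, drawn as a double bond that carries the two cyano groups, with C1 bonded to C6 and C2 bonded to C4. Another bridge is C9-C11, also drawn as a double bond, with one hydrogen on each carbon, C9 bonded to C6 and C11 bonded to C4. The remaining bridge is saturated: C5 and C3 are methylene carbons joined by a single bond, with C5 bonded to C6 and C3 bonded to C4. C6 bears no hydrogen, and its four bonds go to C1, C9, C5 and the fluorinated phenyl ring. C4 bears one hydrogen, and its other three bonds go to C2, C11 and C3. The carbons C1, C2, C4, C11, C9 and C6 make up a six-membered ring in the reactant, and the saturated bridge links C6 to C4 across it.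

Two bonds break in this step: C6-C5 and C4-C3. They are the bonds that tie the saturated bridge to the bridgeheads. C3-C5 rises to a double bond, which gives ethene, `C=C`, with two hydrogens on each carbon. In the six-membered ring, C6-C1, C6-C9, C2-C4 and C4-C11, all drawn as single bonds in the reactant, gain double-bond character. C1-C2 and C11-C9, drawn as double bonds in the reactant, lose double-bond character. New in the product `N#C[c:2]1[cH:4][cH:11][cH:9][c:6](-c2cc(F)cc(F)c2)[c:1]1C#N` is a benzene ring made of those six carbons, in which C6 now bears the fluorinated phenyl ring as its one substituent.

In this class one molecule passes through the saddle point; level, geometries and harmonic frequencies: B3LYP-D3(BJ)/def2-SVP; an ideal gas, 298.15 K, 1 atm; barriers count from the reactant at its lowest located minimum. A Gibbs free energy of activation adds to the electronic barrier the changes in zero-point energy, thermal enthalpy and, times minus the temperature, entropy. A correction of -3.4 kcal/mol leads from 30.1 kcal/mol in electronic energy to 26.7 kcal/mol in free energy. By itself the entropy term is -1.0 kcal/mol: on one molecule's way to the saddle point, translation and nearly all rotation stay as they were. Four in five of 113 counted reactions of the class show a correction from -3.4 kcal/mol to -2.7 kcal/mol, median -3.0 kcal/mol; here it lies at the lower end of that range. A margin of 0.4 kcal/mol around the electronic barrier less 3.0 kcal/mol took in at least four in five of these reactions: keep it for a further reaction. Here: 30.1 kcal/mol less 3.0 kcal/mol leaves 27.1 kcal/mol, against 26.7 kcal/mol computed: 0.4 kcal/mol apart, inside the margin.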